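What stands on the reacting atoms? Begin with the drawing: `[CH2:8]=[N+:9]=[N-:4].COC(=O)c1ccc([C:1]#[C:5]C)cc1>>COC(=O)c1ccc([C:1]2=[C:5](C)[N:4]=[N:9][CH2:8]2)cc1`. On the left, C8 is the methylene end of the diazo group, bonded to N9, and N4 is the terminal nitrogen. In the alkyne, C1 carries the benzene ring with the ester group para to it, and C5 carries a methyl group. Two bonds form, C8-C1 and N4-C5, so a ring closes through C1, C5, N4, N9 and C8. C8-N9 drops to a single bond, and C1-C5 is drawn triple on the left and double on the right.

As drawn, from left to right, this step is a 1,3-dipolar cycloaddition of a diazo compound to an alkyne.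

What has to be known next? How high is the saddle point between these two sides, how much energy separates the sides, and how much do both numbers depend on the level used? At the saddle point the reacting atoms form a ring of five atoms. This saddle point and the minima on both sides were optimised at B3LYP-D3(BJ)/def2-SVP in the gas phase, and every other level here is a single point on those geometries. Energies are given in electronic energy at B3LYP-D3(BJ)/def2-SVP in the gas phase and a barrier is counted from the separated molecules, unless something else is named.

What does the geometry's own level give? The calculation finds a 15.7 kcal/mol barrier at B3LYP-D3(BJ)/def2-SVP in the gas phase, in electronic energy, above the separated molecules. For the two sides it has a -53.0 kcal/mol reaction energy at B3LYP-D3(BJ)/def2-SVP in the gas phase, in electronic energy, between the separate, relaxed molecules of the two sides.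

What happens on a change of basis set alone? A single point gives a 17.6 kcal/mol barrier at B3LYP-D3(BJ)/def2-TZVP//B3LYP-D3(BJ)/def2-SVP in the gas phase, in electronic energy, above the separated molecules. Going from B3LYP-D3(BJ)/def2-SVP to B3LYP-D3(BJ)/def2-TZVP//B3LYP-D3(BJ)/def2-SVP, in electronic energy in the gas phase, raises the barrier, counted from the separated molecules, by 1.9 kcal/mol. The two sides now stand at a -48.3 kcal/mol reaction energy at B3LYP-D3(BJ)/def2-TZVP//B3LYP-D3(BJ)/def2-SVP in the gas phase, in electronic energy, between the separate, relaxed molecules of the two sides.

What of B3LYP/6-31G(d)? Here the saddle point comes out with a 20.4 kcal/mol barrier at B3LYP/6-31G(d)//B3LYP-D3(BJ)/def2-SVP in the gas phase, in electronic energy, above the separated molecules. Going from B3LYP-D3(BJ)/def2-SVP to B3LYP/6-31G(d)//B3LYP-D3(BJ)/def2-SVP, in electronic energy in the gas phase, raises the barrier, counted from the separated molecules, by 4.7 kcal/mol. The two sides come to a -50.1 kcal/mol reaction energy at B3LYP/6-31G(d)//B3LYP-D3(BJ)/def2-SVP in the gas phase, in electronic energy, between the separate, relaxed molecules of the two sides.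

Two levels with other functionals remain to be asked. The first single point yields a 16.3 kcal/mol barrier at PBE0-D3(BJ)/def2-TZVP//B3LYP-D3(BJ)/def2-SVP in the gas phase, in electronic energy, above the separated molecules. Going from B3LYP-D3(BJ)/def2-SVP to PBE0-D3(BJ)/def2-TZVP//B3LYP-D3(BJ)/def2-SVP, in electronic energy in the gas phase, moves the barrier, counted from the separated molecules, by 0.6 kcal/mol: the two values count as about the same. Its figure for the two sides is a -58.6 kcal/mol reaction energy at PBE0-D3(BJ)/def2-TZVP//B3LYP-D3(BJ)/def2-SVP in the gas phase, in electronic energy, between the separate, relaxed molecules of the two sides.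

And the remaining level? The saddle point there carries an 18.9 kcal/mol barrier at ωB97X-D/6-311+G(d,p)//B3LYP-D3(BJ)/def2-SVP in the gas phase, in electronic energy, above the separated molecules. The two sides stand at a -56.4 kcal/mol reaction energy at ωB97X-D/6-311+G(d,p)//B3LYP-D3(BJ)/def2-SVP in the gas phase, in electronic energy, between the separate, relaxed molecules of the two sides. Going from B3LYP-D3(BJ)/def2-SVP to ωB97X-D/6-311+G(d,p)//B3LYP-D3(BJ)/def2-SVP, in electronic energy in the gas phase, raises the barrier, counted from the separated molecules, by 3.2 kcal/mol.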